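`COc1cc[n:6]cc1.COC(=O)[CH2:1][Br:7]`

Begin with the drawing and trust nothing else yet. N6 is the ring nitrogen of `COc1ccncc1`, and the ring carbon opposite it carries a methoxy group. C1 is the methylene carbon of `COC(=O)[CH2:1][Br:7]`, with the ester group on one side and Br7 on the other. The step as drawn is `COc1cc[n:6]cc1.COC(=O)[CH2:1][Br:7]>>COC(=O)[CH2:1][n+:6]1ccc(OC)cc1.[Br-:7]`. As drawn, from left to right, this step is a Menshutkin-type alkylation of an azine at nitrogen by an alkyl halide. N6-C1 forms and C1-Br7 breaks. The products are the cation `COC(=O)[CH2:1][n+:6]1ccc(OC)cc1`, with the formal positive charge on N6, and the anion `[Br-]`.

What would a forecaster make of these groups, seeing only the drawing? The forecaster reasoned that the methoxy group would make N6 a better nucleophile. It reasoned that the ester group would activate C1 and that bromide would leave well. The forecaster concluded that both partners should keep the barrier down. The forecaster argued that charge separation would be costly until the new bond was partly formed. N6-C1 should therefore shorten before C1-Br7 stretched much. The forecaster reasoned that the ionic products would draw the transition state toward the start and that charge separation would pull it back toward the middle. It judged the transition state central. The forecaster pictured a single saddle with no intermediate, so the path should run in one stage.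

Now the questions go to the calculation. For the energies, what follows is electronic energy at B3LYP-D3(BJ)/ma-def2-SVP (with p functions on hydrogen) in a conductor-like polarizable continuum model of acetonitrile wherever nothing else is named, with each barrier counted from the complex of the two partners; the geometries were optimised in that medium too. Bond orders are Wiberg bond orders in the IAO basis.

Where do N6, C1 and Br7 stand near the start of the stretch? At 4% of the stretch of the path in which the bonds change the electronic energy at B3LYP-D3(BJ)/ma-def2-SVP (with p functions on hydrogen) in a conductor-like polarizable continuum model of acetonitrile is 3.8 kcal/mol above the complex of the two partners, with N6-C1 at 2.50 Å (bond order 0.06), C1-Br7 at 2.05 Å (0.87).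

Where does the transition state lie? The transition state comes at 40% of the stretch of the path in which the bonds change. The blind forecast that the transition state would be central does not hold: judged by how far the bond changes have come, the transition state is early.

How high is the saddle above the pair of partners? The calculation gives a barrier of 9.9 kcal/mol in electronic energy above the complex of the two partners at B3LYP-D3(BJ)/ma-def2-SVP (with p functions on hydrogen) in a conductor-like polarizable continuum model of acetonitrile. Beside it stands a barrier of 15.7 kcal/mol in electronic energy above the complex of the two partners at ωB97M-V/def2-TZVP//B3LYP-D3(BJ)/ma-def2-SVP (with p functions on hydrogen) in a conductor-like polarizable continuum model of acetonitrile. On the height, the blind forecast of 16.0 kcal/mol for the barrier in electronic energy above the complex of the two partners at B3LYP-D3(BJ)/ma-def2-SVP (with p functions on hydrogen) in a conductor-like polarizable continuum model of acetonitrile lies 6.1 kcal/mol over the calculated value.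

And where do N6-C1 and C1-Br7 stand next? At 48% of the stretch of the path in which the bonds change the electronic energy at B3LYP-D3(BJ)/ma-def2-SVP (with p functions on hydrogen) in a conductor-like polarizable continuum model of acetonitrile is 9.2 kcal/mol above the complex of the two partners, with N6-C1 at 2.07 Å (bond order 0.40), C1-Br7 at 2.47 Å (0.42). The point at 48% of that stretch is not the path's end: its energy stands 36.8 kcal/mol above the minimum at the product end of the path. The calculation finds a -27.6 kcal/mol reaction energy in electronic energy between the minima at the two ends of the path at B3LYP-D3(BJ)/ma-def2-SVP (with p functions on hydrogen) in a conductor-like polarizable continuum model of acetonitrile.

Which of N6-C1 and C1-Br7 changes ahead of the other? The blind forecast that N6-C1 would change before C1-Br7 along the path has the numbers leaning against it: the bond orders put C1-Br7 ahead, though not by enough on every measure for a firm call.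

And how many stages does the path have? The forecast that the path would run in one stage holds: the path runs in one stage.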